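Reading `O/N=C/c1c(OC[CH:9]=[CH2:7])[c:4]cc(-c2ccc(O)cc2)c1-c1ccc(O)cc1>>Oc1ccc(cc1)-c1c(c(c2OC[C@H:9]([CH2:7])[c:4]2c1)/C=N/O)-c1ccc(cc1)O` group by group: C4 is the radical carbon of the aryl ring, and it carries no hydrogen. One ring neighbour of C4 bears a hydrogen, and the other bears the ether oxygen. From that oxygen a methylene group links to C9, the inner alkene carbon of the allyl group, and C9 is double-bonded to C7, the terminal methylene carbon. The next ring carbon along from the oxygen carries the oxime group, and two hydroxyphenyl groups sit on the two adjacent ring carbons beyond it. Only one molecule is involved: the ether oxygen and the methylene group tether C9 to the ring carbon beside C4.

As drawn, the step is an attack of an aryl radical on an allyl group that closes a five-membered ring.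

As drawn, C9-C4 forms and C7-C9 drops to a single bond. In the product the radical centre sits on C7, outside the new ring, and C9 is a stereocentre.

Two geometric questions are open. How close do C9 and C4 stand at the saddle point, and how far has C7-C9 stretched there? The transition state has a C9-C4 length of 2.31 Å at the saddle point and C7-C9 measuring 1.34 Å in the transition structure. For comparison, the optimised structures on either side have C7-C9 of length 1.32 Å at the start of the path, and C9-C4 measuring 1.52 Å in the path's last minimum with a C7-C9 separation of 1.48 Å at the end of the path.

Now the energies: numbers mean gas-phase free energy (298 K, 1 atm, low modes after Grimme), measured from the reactant-side minimum. The energies and coordinates were produced by a neural network potential named OrbMol v2.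

How large is the barrier? The calculation gives this ring closure a barrier of 2.9 kcal/mol. And where does the step finish? The closure comes with a reaction energy of -33.1 kcal/mol from the first minimum to the last. The path began from one starting conformer. The potential approximates ωB97M-V/def2-TZVPD.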